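`c1cc(-c2ccoc2)[n:7][c:1]([N:9]=[N+:8]=[N-:6])c1>>c1cc(-c2ccoc2)[n:7]2[n:6][n:8][n:9][c:1]2c1`

`CC(=O)c1ccc[c:1]([N:9]=[N+:8]=[N-:6])[n:7]1>>CC(=O)c1ccc[c:1]2[n:9][n:8][n:6][n:7]12`

As drawn, from left to right, either reaction is an azide-tetrazole ring closure.

The 3-furyl member and the acetyl member share one reacting core: a pyridine ring whose ring nitrogen is N7, with an azide chain on the neighbouring ring carbon, C1. The chain runs from C1 through N9 and N8 to the terminal nitrogen N6, with a formal positive charge on N8 and a formal negative charge on N6. In both reactions the N7-N6 bond forms, and no bond breaks. The C1-N9 bond, drawn single in each azide, gains double-bond character. C1, N9, N8, N6 and N7 make up the new five-membered ring, which shares the C1-N7 bond with the six-membered ring. Each product is a neutral fused bicycle, a tetrazole ring on the former pyridine ring, and N7 now has three ring bonds. The changed group stands on the other ring carbon bonded to N7, next to an atom that gains a bond. In the 3-furyl member it is a five-membered ring with one oxygen, attached through a carbon that is not bonded to that oxygen. In the acetyl member it is a carbonyl group bearing a methyl group, attached through the carbonyl carbon.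

Each structure is the one optimised at B3LYP-D3(BJ)/def2-SVP, whatever the level of its energy; the two barriers have the same kind of zero: the reactant at its lowest located minimum; two barriers that lie 1.0 kcal/mol or less apart count as too close to call; electronic energy and the gas phase apply to every barrier here.

The 3-furyl member comes to a barrier of 20.7 kcal/mol at B3LYP/def2-SVP, the acetyl member to one of 22.4 kcal/mol, a gap of 1.7 kcal/mol with the 3-furyl member as the lower.

The 3-furyl member's barrier stands at 19.6 kcal/mol and the acetyl member's at 21.3 kcal/mol at B3LYP-D3(BJ)/def2-SVP, a gap of 1.7 kcal/mol with the 3-furyl member as the lower.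

The change from B3LYP/def2-SVP to B3LYP-D3(BJ)/def2-SVP moves the 3-furyl member's barrier by -1.1 kcal/mol and the acetyl member's by -1.1 kcal/mol: taken as the acetyl member's barrier less the 3-furyl member's, the gap is +1.7 kcal/mol before the change and after, the same to the tenth.

Taking the counted pairs of the class together, 424 pairs of 368 reactions, a barrier's move has a median size of 0.6 kcal/mol, a gap's move one of 0.1 kcal/mol, and eight of ten gaps move by no more than 0.1 kcal/mol; where the gap is called at B3LYP/def2-SVP, in 86 pairs, the order holds at B3LYP-D3(BJ)/def2-SVP in 79, turns in none and is too close to call in 7; this pair is one of those counted.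

Should a further pair of this class come up, carry the gap over from B3LYP/def2-SVP to B3LYP-D3(BJ)/def2-SVP unchanged and allow 0.1 kcal/mol, which covers eight cases of ten; a single barrier is another matter: its median move, 0.6 kcal/mol, is at least twice the gap's, 0.1 kcal/mol; the 0.1 kcal/mol comes from the spread of the gaps' moves and says nothing of the error of either level.

This pair's own move of the gap, 0.0 kcal/mol, lies within the 0.1 kcal/mol that covers eight cases of ten; the 3-furyl member has the lower barrier at B3LYP/def2-SVP and at B3LYP-D3(BJ)/def2-SVP alike: the order holds.

How often such an estimate holds was counted on some computed cases of the class; for further cases it may hold less often.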